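`N#Cc1cccc([CH2:7][OH:3])c1.COC[CH:5]=[O:9]>>N#Cc1cccc([CH:7]=[O:3])c1.COC[CH2:5][OH:9]`

`N#Cc1cccc([CH2:7][OH:3])c1.C1CC1[CH:5]=[O:9]>>N#Cc1cccc([CH:7]=[O:3])c1.C1CC1[CH2:5][OH:9]`

As drawn, from left to right, either reaction is an uncatalysed transfer of two hydrogens from an alcohol to a carbonyl group.

The alcohol and the pattern of bond changes are common to both reactions. The alcohol is a benzyl alcohol: its benzene ring carries a cyano group and, meta to it, a hydroxymethyl group with carbon C7 and oxygen O3. C7 holds H7, and O3 holds H3. The partner in each reaction is an aldehyde whose carbonyl group consists of C5 and O9. H7 passes from C7 to C5, and H3 passes from O3 to O9, so two bonds break, H7-C7 and O3-H3, and two bonds form, H7-C5 and H3-O9. C7-O3 rises to a double bond, and C5-O9 drops to a single bond.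

The one group that is changed stands directly on C5, an atom that gains a bond to the former H7. In the methoxymethyl member, C5 bears a methoxymethyl group, which makes the aldehyde methoxyacetaldehyde. In the cyclopropyl member, C5 bears a cyclopropyl group, which makes the aldehyde cyclopropanecarbaldehyde. A cyclopropyl group is a ring of three carbons. Both members give the same aromatic aldehyde, with C7 and O3 as its carbonyl group. The second product is a primary alcohol in each member: the methoxymethyl member gives methoxyethanol, and the cyclopropyl member gives cyclopropylmethanol.

A barrier means, for both members, the height above the separated molecules; electronic energy and the gas phase apply to every barrier here; the geometries come from B3LYP-D3(BJ)/def2-SVP for both levels; no lower barrier is named where the two lie within 1.0 kcal/mol.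

At B3LYP/def2-SVP one finds a barrier of 20.7 kcal/mol for the methoxymethyl member and of 26.4 kcal/mol for the cyclopropyl member: the methoxymethyl member has the lower barrier, by 5.7 kcal/mol.

The methoxymethyl member's barrier stands at 12.7 kcal/mol and the cyclopropyl member's at 19.6 kcal/mol at B3LYP-D3(BJ)/def2-SVP; between the two lies a gap of 6.9 kcal/mol, the methoxymethyl member being the lower.

Set against B3LYP/def2-SVP, B3LYP-D3(BJ)/def2-SVP moves the methoxymethyl member's barrier by -8.0 kcal/mol and the cyclopropyl member's by -6.8 kcal/mol; with its sign, as the cyclopropyl member's barrier less the methoxymethyl member's, the gap reads +5.7 kcal/mol and then +6.9 kcal/mol: a move of 1.2 kcal/mol.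

Taking the counted pairs of the class together, 271 pairs of 267 reactions, 5.4 kcal/mol is the median size of a barrier's move and 0.6 kcal/mol that of a gap's; eight of ten gaps move by 1.1 kcal/mol or less; of the 164 pairs whose gap is called at B3LYP/def2-SVP, the order at B3LYP-D3(BJ)/def2-SVP is the same in 131, the reverse in none and too close to call in 33; this pair is one of those counted.

Should a further pair of this class come up, the gap at B3LYP-D3(BJ)/def2-SVP is estimated as the gap at B3LYP/def2-SVP, plus or minus 1.1 kcal/mol in eight cases of ten; the barriers themselves move at least twice as far: 5.4 kcal/mol in the median against 0.6 kcal/mol; the 1.1 kcal/mol comes from the spread of the gaps' moves and says nothing of the error of either level.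

This pair's gap moves by 1.2 kcal/mol, beyond the allowance of 1.1 kcal/mol; and the order stands: the lower barrier is the methoxymethyl member's at B3LYP/def2-SVP and at B3LYP-D3(BJ)/def2-SVP.

How often such an estimate holds was counted on some computed cases of the class; for further cases it may hold less often.

B3LYP-D3(BJ)/def2-SVP puts the barriers too low: on the same geometries ωB97M-V/def2-TZVP gives 22.3 kcal/mol for the methoxymethyl member and 28.2 kcal/mol for the cyclopropyl member.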